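The forecaster saw only the drawings: the two molecules, the ring they close and the bonds that change. It had no energy, no distance and no charge from the calculation. The drawn step is `C1CC1[C:3](C1CC1)=[S+:1][O-:4].C[C:9]#[C:5]Br>>C[C:9]1=[C:5](Br)[O:4][S:1][C:3]1(C1CC1)C1CC1`. The step drawn here, read from left to right, is a 1,3-dipolar cycloaddition of a sulfine (a thiocarbonyl oxide) to an alkyne. Partner A is `[O-:4][S+:1]=[C:3](C1CC1)C1CC1`, which bears S1, C3 and O4, and partner B is `C[C:9]#[C:5]Br`, which bears C5 and C9.

Read it like any scheme. C3 carries two cyclopropyl groups and is double-bonded to S1. S1 carries O4, and the two are drawn with a positive and a negative charge. On the other molecule a triple bond joins C5, which bears the bromine, to C9, which bears the methyl group. Two bonds form, C3-C9 and O4-C5. C3-S1 drops to a single bond, and C9-C5 ends up as the double bond of the product. That product is a five-membered ring of C3, C9, C5, O4 and S1.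

The forecaster reasoned that the two cyclopropyl groups would get in the way at C3 and keep C3-C9 long at the transition state. It reasoned that the bromine should polarise the triple bond and make C5 the electrophilic carbon, and that this carbon would pair well with the negative oxygen O4. It expected O4-C5 to be clearly the shorter of the two forming bonds. The forecaster thought the sulfine a weak dipole and the alkyne a sluggish partner. It expected further cost from ordering two molecules into one ring, and from the approach to C3. It judged that all of this would have to be paid for in the barrier. The forecaster pictured partly made bonds, a partly bent alkyne and a ring still open, with the transition state sitting centrally along the path.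

Now the calculation. Its saddle point has a single imaginary frequency of 412i cm-1, and along the path the bonds change in one stage. Start with the carbon-carbon contact, where the optimised structure has a C3-C9 distance of 2.35 Å at the transition state. The forecast of 2.45 Å for C3-C9 was 0.10 Å too long, which counts as a hit. At the oxygen, the same structure shows an O4-C5 distance of 2.09 Å. The forecast of 2.05 Å for O4-C5 was 0.04 Å too short, which counts as a hit. For scale, the product shows a C3-C9 distance of 1.53 Å at the product end of the path and an O4-C5 distance of 1.36 Å.

How far along is that in terms of bonding? The bond orders are of Wiberg's kind, in the IAO basis and the charges are IAO charges, at B3LYP-D3(BJ)/def2-SVP. The saddle point has C3-C9 with a bond order of 0.28 at the transition state and O4-C5 with a bond order of 0.30. Of the bonds already present, it has C9-C5 with a bond order of 2.41, C3-S1 with a bond order of 1.26 and O4-S1 with a bond order of 1.13. In the reaction's own vibration, C3-C9 makes up 45% of the stretching of the two forming bonds in the imaginary mode, and O4-C5 makes up 55% of the stretching of the two forming bonds in the imaginary mode. In terms of progress, C3-C9 has made 29% of its change in bond order at the transition state, and O4-C5 has made 28% of its change in bond order. At the transition state, C3-C9 and O4-C5 are about equally far along, with a synchronicity of 1.00 at the transition state. The two forming bonds have made 28% of their change in bond order on average at the transition state. The blind forecast that the transition state would be central does not hold: the transition state is early.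

On the orbitals, the gap from the HOMO of partner B to the LUMO of partner A at B3LYP-D3(BJ)/def2-SVP, 5.2 eV, is smaller than the gap from the HOMO of partner A to the LUMO of partner B at B3LYP-D3(BJ)/def2-SVP, 6.3 eV. Between the two molecules, partner A has given up 0.03 e of charge at the transition state, and partner B has taken up 0.03 e of charge at the transition state.

That leaves the price of the step. The level is ωB97M-V/def2-TZVP//B3LYP-D3(BJ)/def2-SVP in the gas phase and the energies are given in free energy (low modes after Grimme, 1 M), unless something else is named; a barrier is counted from the complex of the two partners. Between the two ends of the path the calculation has a -41.3 kcal/mol reaction energy in free energy (low modes after Grimme, 1 M) between the minima at the two ends of the path at ωB97M-V/def2-TZVP//B3LYP-D3(BJ)/def2-SVP in the gas phase. What each partner pays comes next: the electronic distortion energy of partner A at B3LYP-D3(BJ)/def2-SVP in the gas phase, 15.2 kcal/mol, is larger than that of partner B, 13.7 kcal/mol. The 15.2 kcal/mol of electronic energy to distort partner A, the 13.7 kcal/mol of electronic energy to distort partner B and the electronic interaction energy of -11.6 kcal/mol between them add up to the barrier of 17.3 kcal/mol in electronic energy above the separated molecules at B3LYP-D3(BJ)/def2-SVP in the gas phase. The climb itself comes out as a barrier of 33.1 kcal/mol in free energy (low modes after Grimme, 1 M) above the complex of the two partners at ωB97M-V/def2-TZVP//B3LYP-D3(BJ)/def2-SVP in the gas phase. The blind forecast of 27.0 kcal/mol for the barrier in free energy (low modes after Grimme, 1 M) above the complex of the two partners at ωB97M-V/def2-TZVP//B3LYP-D3(BJ)/def2-SVP in the gas phase was 6.1 kcal/mol too low.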